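What has to happen to the bonds in `C[CH2:6][NH:1][CH2:7][CH:8](C)O>>C/[CH:6]=[NH+:1]/[CH2-:7].C[CH2:8]O`, and what barrier does the calculation give for that step?

C8-H6 has to form, and C8-C7 and C6-H6 have to break. A class means here the same pattern of bonds that form, break or change their order, between the same elements; its members are steps of two public data sets, computed anew. Let us take the starting molecule slowly. `C[CH2:6][NH:1][CH2:7][CH:8](C)O` is an amino alcohol built around a secondary amine nitrogen, N1, which bears one hydrogen and two carbon chains. On one side of N1 stands an ethyl group: C6 is its methylene carbon, and it bears the methyl group and two hydrogens, one of which is H6. On the other side stands C7, a methylene carbon that links N1 to C8. C8 is a secondary alcohol carbon: it carries a methyl group, a hydroxyl group and one hydrogen. As drawn, this molecule has no formal charges.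

One molecule gives two here. H6 starts on C6 and ends on C8, so it crosses between the two ends of the chain. At the saddle point the reacting atoms H6, C6, N1, C7 and C8 form a ring of five atoms. The hydroxyl group and both methyl groups are attached to this ring and take no part in it.

One product is ethanol, `C[CH2:8]O`, in which C8 keeps its methyl and hydroxyl groups and now bears the former H6. The other product is `[CH2-:7]/[NH+:1]=[CH:6]/C`. In it, C6-N1 rises to a double bond, and C6 bears the methyl group and one hydrogen. N1 keeps its hydrogen and bears a formal positive charge, while C7 is a methylene end with a formal negative charge.

Electronic energies in the gas phase, barriers from the minimum at the reactant end of the path; both levels on geometries from B3LYP-D3(BJ)/def2-SVP. +0.8 kcal/mol: by so much this step's barrier moves from M06-2X/def2-TZVP, 85.9 kcal/mol, to ωB97M-V/def2-TZVP, 86.7 kcal/mol. Eight of ten of the 79 steps of its class computed alike show a move between -0.1 kcal/mol and +0.8 kcal/mol, with a median of +0.4 kcal/mol: this step lies at the upper edge of that span. Between M06-2X/def2-TZVP and ωB97M-V/def2-TZVP the class's median move is small, +0.4 kcal/mol: on a next step of this class computed alike it is the allowance that counts: 0.5 kcal/mol around the barrier at M06-2X/def2-TZVP with the median added, as in eight of ten or more of these steps. For this step too the sum came within the allowance: 86.3 kcal/mol, 0.4 kcal/mol from its barrier at ωB97M-V/def2-TZVP; without the median added the miss is 0.8 kcal/mol; this step is one of the 79 steps counted.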